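`C[C@H:6]1[CH:9]=[C:1](c2ccc(F)cc2)[CH2:4][C:8]1=[O:7]`

C6-C8 and C4-C8 are the two bonds to watch in `C[C@H:6]1[CH:9]=[C:1](c2ccc(F)cc2)[CH2:4][C:8]1=[O:7]>>C/[CH:6]=[CH:9]\[C:1](c1ccc(F)cc1)=[CH2:4].[C-:8]#[O+:7]`. As drawn, from left to right, this step is a cheletropic loss of carbon monoxide from a cyclic ketone to a diene. Both of these bonds break, and both belong to the carbonyl carbon C8. No two atoms that stand apart on the left are joined on the right. The starting ketone is a five-membered ring with one carbon-carbon double bond. Its ring atoms run C8, C6, C9, C1, C4 and back to C8, with O7 on C8 and the double bond between C9 and C1. C6 carries a methyl group and a hydrogen and is drawn with a defined configuration, C4 is a methylene carbon, and C1 carries a para-fluorophenyl group. Two molecules stand on the product side. One is an open-chain diene whose chain runs C4, C1, C9, C6 and the methyl carbon, with the methyl group and C1 drawn cis across C6-C9. In it, C6-C9 rises to a double bond, C1-C4 rises to a double bond, and C9-C1 drops to a single bond. The other is carbon monoxide, made of C8 and O7 alone. C8-O7 is drawn double in the ketone and triple here, with a negative formal charge on C8 and a positive one on O7. All energies are electronic energies in the gas phase; one set of geometries, optimised at B3LYP-D3(BJ)/def2-SVP, serves both levels; a reaction energy is the difference between the separate, relaxed molecules of the two sides. This step's reaction energy reads 26.1 kcal/mol at M06-2X/def2-TZVP and 27.3 kcal/mol at ωB97M-V/def2-TZVP; the shift is +1.2 kcal/mol. For this class (454 counted steps), shifts run from +1.0 kcal/mol to +2.6 kcal/mol in eight cases of ten, with a median of +1.8 kcal/mol; this step is among those counted and lies inside that span. On a further step of the class, the estimate of the reaction energy at ωB97M-V/def2-TZVP is the value at M06-2X/def2-TZVP plus 1.8 kcal/mol; 0.8 kcal/mol is the margin (how far that span reaches from its median); that margin is on the change of level alone. This step by the rule: 26.1 kcal/mol plus 1.8 kcal/mol comes to 27.9 kcal/mol, against 27.3 kcal/mol at ωB97M-V/def2-TZVP, a gap of 0.6 kcal/mol, inside the margin.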